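`CNc1nnc(-c2sc(SC)c3c2CCC[C:4]3=[O:2])s1.[RuH:1]<-1<-2<-3<-4<-5<-6([O]CC[NH:5]6C)<-[c]6(C)[cH]1[cH]5[c]4([cH]3[cH]26)C(C)C`

We begin beside the metal and look at the groups gathered around Ru1 in this step: `CNc1nnc(-c2sc(SC)c3c2CCC[C:4]3=[O:2])s1.[RuH:1]<-1<-2<-3<-4<-5<-6([O]CC[NH:5]6C)<-[c]6(C)[cH]1[cH]5[c]4([cH]3[cH]26)C(C)C>>CNc1nnc(-c2sc(SC)c3c2CCC[C@@H:4]3[OH:2])s1.[Ru:1]<-1<-2<-3<-4<-56([O]CC[N:5]6C)<-[c]6([cH]1[cH]5[c]2(C)[cH]4[cH]36)C(C)C`

In the starting complex Ru1 bears cymene and an amino alkoxide. We also find H1 sitting directly on Ru1 and H5 sitting on N5, the amine nitrogen of that chelate, which carries a methyl group and an ethylene bridge to the alkoxide oxygen. The step is the reduction of a carbonyl group by a ruthenium hydride and the amine bound beside it. The partner is a ketone: its carbonyl O2-C4 sits in a carbocycle fused to a thiophene, and that thiophene carries a methylthio group and a methylaminothiadiazole. The neural network potential OrbMol v2 provided energies and structures. By the drawing, C4-H1 and O2-H5 form, and Ru1-H1 and N5-H5 break. On the board, the moving atoms H1 and H5 link Ru1 and N5 to C4 and O2 along a loop.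

What does the drawing leave open for us? Do the two partners stay together at either end of the step? Which way round does the ketone meet the ruthenium complex? Do hydride and proton travel in concert, or does the hydride go first? And what does the whole passage cost?

We take these in turn. At the start and at the end the two molecules form one complex. The aromatic ring on C4 faces the ring ligand of Ru1, and the opposite arrangement was not computed. No bond lengths are given for the start and the end, as too few were checked.

Now we turn to the middle of the step and read the contacts that change. C4-H1 is 1.19 Å at the saddle, and Ru1-H1 is 1.95 Å at the saddle. At the transition state O2-H5 stands at 1.29 Å, and N5-H5 is 1.21 Å in the transition structure. The hydride still bridges metal and carbon at the transition state, nearer to carbon, while the proton is on the move. Around the loop we add the remaining contacts and the angles at the travelling atoms. O2-C4 measures 1.34 Å in the transition structure, and at the transition state Ru1-N5 is 2.10 Å. At the transition state the angle Ru1-H1-C4 comes to 148°, and the angle N5-H5-O2 measures 167° in the transition structure. A stop on the way, at an ion pair in which only the hydride has moved, is not ruled out by this method, and it would mean a second saddle point.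

In the drawn end, C4 carries a defined configuration and bears the thiophene-fused ring as an alcohol carbon, while N5 keeps its methyl group and its ethylene bridge on Ru1.

OrbMol v2 imitates ωB97M-V/def2-TZVPD, and a small network taught at that level on similar steps corrected the electronic energies. Zero-point energy is missing from the electronic energies, while a hydrogen moves in this step. Barriers are counted from the starting form, in gas-phase electronic energy. The step passes through a saddle point 20.7 kcal/mol above the start. The start is one located arrangement of the partners, in one conformer, which need not be the lowest. The end lies 6.0 kcal/mol above the start, which leaves 14.7 kcal/mol for the reverse step. The earlier and later steps of the cycle were not computed.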